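The bonds to break and to make in `[H]/N=[C:9]1\[C-:6](C)[C:3](C)(C)[NH2+:8]1>>[H]/N=[C:9](\[C:6](C)=[C:3](C)C)[NH2:8]` are C3-N8 and the second bond of C6-C3. A carbon-nitrogen bond breaks and a carbon-carbon single bond becomes a double bond: this pattern the step shares with the other members of its class, steps that start from one molecule, all from a public data set, all recomputed alike. Membership goes by the changing bonds and by which of them share an atom, not by what else the molecule bears; the largest member has 10 non-hydrogen atoms. The reactant is a neutral molecule drawn with two formal charges on a four-membered ring of C9, C6, C3 and N8. C6 carries the negative charge and one methyl group. C3, bonded to C6 and N8, bears two methyl groups and no hydrogen. N8 carries the positive charge and two hydrogens, and its second ring bond runs to C9. C9 closes the ring to C6 and bears, outside the ring, a double bond to a nitrogen with one hydrogen. C3-N8 breaks and the ring opens, and C6-C3 rises to a double bond. The product is an open chain with no formal charges. Its new double bond joins C6, which bears a methyl group and C9, to C3, which bears two methyl groups. N8 is now an amino group attached to C9 alone, and C9 is the central carbon of an amidine. Gas phase, electronic energies, barriers from the minimum at the reactant end of the path; the geometries come from B3LYP-D3(BJ)/def2-SVP. At M06-2X/def2-TZVP this step's barrier is 15.8 kcal/mol, at ωB97M-V/def2-TZVP 15.0 kcal/mol: a move by -0.8 kcal/mol. Among the 87 steps of its class computed alike the median move is -0.9 kcal/mol; between -1.5 kcal/mol and -0.3 kcal/mol lie eight of ten: this step lies inside that span. In eight of ten or more of these steps the class's median, added to the barrier at M06-2X/def2-TZVP, gave the barrier at ωB97M-V/def2-TZVP to within 0.6 kcal/mol: on a next step of the class computed alike allow for that much. If nothing is added, this step's barrier at M06-2X/def2-TZVP is 0.8 kcal/mol off the one at ωB97M-V/def2-TZVP; the class's median added gives a sum of 14.9 kcal/mol, 0.1 kcal/mol away: within the allowance. This step is itself among the 87 steps counted.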